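The step is drawn as `Clc1ccc(-c2cc([CH:10]=[O:11])c(-c3ccccc3)s2)cc1.C/[CH:6]=[CH:5]/[N:1]1CCC[C@H]1[C:2](=O)[OH:8]>>C[C@@H:6]([C@H:10](c1cc(-c2ccc(Cl)cc2)sc1-c1ccccc1)[OH:11])/[CH:5]=[N+:1]1\CCC[C@H]1[C:2](=O)[O-:8]`. On the left, the aldehyde carbon C10 carries O11 and is attached to a thiophene ring; the ring carbon next to it bears a phenyl group, and the ring also carries a chlorophenyl group. In the propanal proline enamine, C6 bears a methyl group and is double-bonded to C5, and C5 is attached to the ring nitrogen N1. The acid group on the proline ring holds H8 on O8. The drawing shows an addition of a proline enamine to an aldehyde. Between the two sides, C10-C6 forms, O11-H8 forms and H8-O8 breaks. C5-C6 drops to a single bond, N1-C5 rises to a double bond and O11-C10 drops to a single bond. The product carries a positive charge on N1 and a negative charge on O8.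

How high is the barrier of this step? How does the number shift with the kind of energy, and with the zero of the count? Numbers mean electronic energy, gas phase, with barriers from the separated molecules, where nothing else is named. The neural network potential OrbMol v2 gave energies and geometries alike. The calculation finds a 5.6 kcal/mol barrier, in electronic energy, above the separated molecules. Only one starting conformer was followed.

The next kind of energy to place is free energy. In the treatment of low modes after Grimme, the entropy of each vibration lies between that of a harmonic oscillator and that of a free rotor, closer to the rotor the softer the vibration, while zero-point energy and enthalpy stay harmonic. On this footing the step has a 21.1 kcal/mol barrier, in free energy (298 K, 1 atm, low modes after Grimme), above the separated molecules. The barrier, counted from the separated molecules, rises by 15.5 kcal/mol when free energy takes the place of electronic energy. Most of that rise is the price of joining two freely moving molecules into one.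

From where is the barrier counted? A second zero is the minimum that the two partners form with each other. The same saddle point then stands at a 17.4 kcal/mol barrier, in electronic energy, above the complex of the two partners. Counted from the complex of the two partners the barrier in electronic energy is 11.8 kcal/mol higher than counted from the separated molecules. In free energy, this zero gives an 18.0 kcal/mol barrier, in free energy, above the complex of the two partners.

The step has a -2.4 kcal/mol reaction energy, in electronic energy, between the minima at the two ends of the path (a count from the complex of the reactants, not from the separated molecules). The potential's training target was ωB97M-V/def2-TZVPD, which it reproduces approximately. The numbers include one correction fitted to DFT on like steps: the energy of the saddle point was lowered by three tenths of a kcal/mol.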